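A: Start with the reaction as drawn: `O=[N+]([O-])c1ccc([C:4]#[N+:3][N-:7][CH:5]=[CH2:9])cc1>>O=[N+]([O-])c1ccc([C:4]2=[N:3][N:7]=[CH:5][CH2:9]2)cc1`. C4-C9 is the one bond that has to be made, and neither side of the arrow shows a bond lost outright. C5-C9 drops to a single bond and N7-C5 rises to a double bond. C4-N3 is drawn triple on the left and double on the right.

B: What does the product look like as a whole?

A: It carries a five-membered ring with two adjacent nitrogens. The nitrophenyl group stays on C4.

A: The step drawn here, read from left to right, is a 1,5-electrocyclisation of an N-vinyl nitrile imine.

B: Then the open questions. How high is the climb to the saddle point, and from where is it counted? What happens to that number when the geometries stay and the level changes? Does a continuum solvent model move it?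

A: We need one convention for all of this. Barriers are counted from the reactant at its lowest located minimum; unless something else is named they are given in electronic energy, in the gas phase, at ωB97M-V/def2-TZVP//B3LYP-D3(BJ)/def2-SVP. The calculation gives the step a barrier of 13.8 kcal/mol in electronic energy above the reactant at its lowest located minimum at ωB97M-V/def2-TZVP//B3LYP-D3(BJ)/def2-SVP in the gas phase.

B: That count starts from the reactant. Only one molecule reacts here, so there are no partners to separate. What about the minimum at the reactant end of the path, which is a starting point of its own?

A: Counted from there, the step shows a barrier of 13.8 kcal/mol in electronic energy above the minimum at the reactant end of the path at ωB97M-V/def2-TZVP//B3LYP-D3(BJ)/def2-SVP in the gas phase.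

B: Now hold the structures and vary the level. What does each one give?

A: The barrier in electronic energy above the reactant at its lowest located minimum in the gas phase, always with the saddle point and the minima on both sides as optimised at B3LYP-D3(BJ)/def2-SVP, comes to 18.7 kcal/mol at B3LYP-D3(BJ)/def2-SVP, 17.1 kcal/mol at PBE0-D3(BJ)/def2-TZVP, 15.8 kcal/mol at ωB97X-D/6-311+G(d,p) and 13.8 kcal/mol at ωB97M-V/def2-TZVP.

B: And measured against the level of the geometry itself?

A: In electronic energy in the gas phase, the change from B3LYP-D3(BJ)/def2-SVP to PBE0-D3(BJ)/def2-TZVP//B3LYP-D3(BJ)/def2-SVP lowers the barrier, counted from the reactant at its lowest located minimum, by 1.6 kcal/mol. Next, in electronic energy in the gas phase, the change from B3LYP-D3(BJ)/def2-SVP to ωB97X-D/6-311+G(d,p)//B3LYP-D3(BJ)/def2-SVP lowers the barrier, counted from the reactant at its lowest located minimum, by 2.9 kcal/mol.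

B: Solvent comes last. What do the two continuum models do for the polar medium?

A: Here, going from the gas phase to a conductor-like polarizable continuum model of acetonitrile at B3LYP-D3(BJ)/def2-SVP, in electronic energy, moves the barrier, counted from the reactant at its lowest located minimum, by 0.3 kcal/mol, which counts as about the same, and going from the gas phase to the SMD (solvation model based on density) continuum model of acetonitrile at B3LYP-D3(BJ)/def2-SVP, in electronic energy, moves the barrier, counted from the reactant at its lowest located minimum, by 0.2 kcal/mol, which counts as about the same.

B: And for the other medium, with the same two models?

A: There, going from the gas phase to a conductor-like polarizable continuum model of toluene at B3LYP-D3(BJ)/def2-SVP, in electronic energy, moves the barrier, counted from the reactant at its lowest located minimum, by 0.2 kcal/mol, which counts as about the same, and going from the gas phase to the SMD (solvation model based on density) continuum model of toluene at B3LYP-D3(BJ)/def2-SVP, in electronic energy, moves the barrier, counted from the reactant at its lowest located minimum, by 0.3 kcal/mol, which counts as about the same.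

B: Where does the step lead?

A: The path ends with a reaction energy of -37.5 kcal/mol in electronic energy between the minima at the two ends of the path at B3LYP-D3(BJ)/def2-SVP in the gas phase. It also carries a reaction energy of -50.7 kcal/mol in electronic energy between the minima at the two ends of the path at ωB97M-V/def2-TZVP//B3LYP-D3(BJ)/def2-SVP in the gas phase.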